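`[N-:9]=[N+:6]=[O:1].CC(C)(C)[CH:4]=[C:7](C)C>>CC(C)(C)[C@H:4]1[O:1][N:6]=[N:9][C:7]1(C)C`

`[N-:9]=[N+:6]=[O:1].COC(OC)[CH:4]=[C:7](C)C>>COC(OC)[C@H:4]1[O:1][N:6]=[N:9][C:7]1(C)C`

The two reactions drawn here belong to one class: read from left to right, each is a 1,3-dipolar cycloaddition of nitrous oxide to an alkene.

In both reactions the same molecule, nitrous oxide, adds across a carbon-carbon double bond, the one between C4 and C7. Nitrous oxide is a chain of three atoms, N9, N6 and O1, drawn with a formal negative charge on N9 and a formal positive charge on N6. In each alkene, C7 carries two methyl groups and C4 carries one hydrogen. Two bonds form: O1-C4 joins the oxygen end of the chain to C4, and N9-C7 joins the terminal nitrogen to C7. No bond breaks as drawn; C4-C7 drops to a single bond, and O1-N6 drops to a single bond. The one group that is changed is the remaining substituent on C4. In the tert-butyl member it is a carbon bearing three methyl groups; in the dimethoxymethyl member it is a carbon bearing one hydrogen and two methoxy groups. This group sits directly on C4, an atom that gains a bond, and one atom away from C7. Each product is a ring of five atoms, O1, N6, N9, C7 and C4, with a double bond between N6 and N9, the two methyl groups on C7, and the changed group on C4, which is drawn as a stereocentre.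

The barriers are given at B3LYP-D3(BJ)/def2-SVP, in the gas phase, all of them; one set of geometries, from B3LYP-D3(BJ)/def2-SVP, serves both kinds of energy, and the harmonic frequencies come from there too; at 1.0 kcal/mol or less a gap counts as too close to call; the two barriers have the same kind of zero: the separated molecules; the free energies are for 298.15 K, each molecule taken as an ideal gas at 1 atm; two freely moving molecules have become one body at the saddle point, which trades translation and rotation for vibration, and the free energy counts this trade where the electronic energy does not.

In electronic energy the barrier is 22.5 kcal/mol for the tert-butyl member and 23.2 kcal/mol for the dimethoxymethyl member: 0.7 kcal/mol apart, and so too close to call.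

The tert-butyl member comes to a barrier of 35.3 kcal/mol in free energy, the dimethoxymethyl member to one of 36.7 kcal/mol: the two lie 1.4 kcal/mol apart, and the tert-butyl member has the lower barrier.

The tert-butyl member's barrier moves by +12.8 kcal/mol from electronic energy to free energy, the dimethoxymethyl member's by +13.5 kcal/mol; with its sign, as the dimethoxymethyl member's barrier less the tert-butyl member's, the gap reads +0.7 kcal/mol and then +1.4 kcal/mol: a move of 0.7 kcal/mol.

Among 245 counted pairs that 216 reactions of the class form, the sizes of the moves have these medians: 12.1 kcal/mol for a barrier, 0.3 kcal/mol for a gap; for eight of ten gaps the move is 0.6 kcal/mol or less; taken over the 136 pairs whose gap is called in electronic energy: the same order in free energy in 116, the other order in none, too close to call in 20; this pair is one of those counted.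

When a further pair of the class is taken up, what the gap is in electronic energy serves as the estimate in free energy, and eight of ten stay within 0.6 kcal/mol of that; the barriers themselves move at least twice as far: 12.1 kcal/mol in the median against 0.3 kcal/mol; these numbers leave aside how near the harmonic treatment comes to the truth.

Worked on this pair: a move of 0.7 kcal/mol, beyond the allowance of 0.6 kcal/mol; the order of the two is too close to call in electronic energy and called in free energy, with the tert-butyl member the lower.

How often such an estimate holds was counted on some computed cases of the class; for further cases it may hold less often.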